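In the alkyne `Brc1ccc([C:1]#[C:7]c2ccccc2)cc1`, C1 carries a phenyl ring with a bromine atom at its para position, and C7 carries an unsubstituted phenyl ring. The partner `[F:6][C:4][F:2]` has a central carbon, C4, bonded to two fluorine atoms, F6 and F2, and to nothing else. The step as drawn is `[F:6][C:4][F:2].Brc1ccc([C:1]#[C:7]c2ccccc2)cc1>>Brc1ccc([C:1]2=[C:7](c3ccccc3)[C@@:4]2([F:6])[F:2])cc1`. As drawn, from left to right, this step is an addition of a singlet carbene to an alkyne (a cyclopropene forms). Two bonds form, C4-C1 and C4-C7, both to the same carbon, and C1-C7, drawn triple in the alkyne, is drawn double in the product `FC1(F)C(c2ccccc2)=C1c1ccc(Br)cc1`. The product holds a ring of three carbon atoms, and both fluorine atoms stay on one of them.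

Between these two ends lies a saddle point. How high is it? And is that height a single number, or does it change with the kind of energy quoted for the same structure?

The convention has to be named before any figure. Unless something else is named, an energy here is an electronic energy at ωB97M-V/def2-TZVP on geometries from B3LYP-D3(BJ)/def2-SVP in the gas phase, and a barrier is counted from the separated molecules. For this saddle point the calculation yields a 6.6 kcal/mol barrier in electronic energy above the separated molecules at ωB97M-V/def2-TZVP//B3LYP-D3(BJ)/def2-SVP in the gas phase. That is the bare figure, and the further terms now enter one at a time.

Zero-point energy is the vibrational energy that a molecule retains even in its lowest vibrational state. With this term included, the step carries a 7.4 kcal/mol barrier in electronic energy with zero-point energy above the separated molecules at ωB97M-V/def2-TZVP//B3LYP-D3(BJ)/def2-SVP in the gas phase. As a shift, going from electronic energy to electronic energy with zero-point energy at B3LYP-D3(BJ)/def2-SVP in the gas phase moves the barrier, counted from the separated molecules, by 0.8 kcal/mol, which counts as about the same.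

Enthalpy is the next kind of energy, and here the step has a 7.1 kcal/mol barrier in enthalpy above the separated molecules at ωB97M-V/def2-TZVP//B3LYP-D3(BJ)/def2-SVP in the gas phase. Taken as a difference from the bare figure, going from electronic energy to enthalpy at B3LYP-D3(BJ)/def2-SVP in the gas phase moves the barrier, counted from the separated molecules, by 0.5 kcal/mol, which counts as about the same.

Free energy comes next, and the harmonic treatment assigns the step a 16.3 kcal/mol barrier in free energy (harmonic, 1 atm) above the separated molecules at ωB97M-V/def2-TZVP//B3LYP-D3(BJ)/def2-SVP in the gas phase. For this kind of energy, going from electronic energy to free energy (harmonic, 1 atm) at B3LYP-D3(BJ)/def2-SVP in the gas phase raises the barrier, counted from the separated molecules, by 9.7 kcal/mol.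

Two choices remain inside the free energy: the treatment of low modes and the standard state. Taking the first choice alone, the step shows an 18.2 kcal/mol barrier in free energy (low modes after Grimme, 1 atm) above the separated molecules at ωB97M-V/def2-TZVP//B3LYP-D3(BJ)/def2-SVP in the gas phase. Taking the second alone, it shows a 14.4 kcal/mol barrier in free energy (harmonic, 1 M) above the separated molecules at ωB97M-V/def2-TZVP//B3LYP-D3(BJ)/def2-SVP in the gas phase. Applying both choices gives a 16.3 kcal/mol barrier in free energy (low modes after Grimme, 1 M) above the separated molecules at ωB97M-V/def2-TZVP//B3LYP-D3(BJ)/def2-SVP in the gas phase.

Each of these figures belongs to the same saddle point. Where does the step lead once C4 is bound to both alkyne carbons?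

The step has a reaction energy of -48.9 kcal/mol in electronic energy between the minima at the two ends of the path at ωB97M-V/def2-TZVP//B3LYP-D3(BJ)/def2-SVP in the gas phase. The calculation also finds a reaction energy of -52.6 kcal/mol in electronic energy between the minima at the two ends of the path at B3LYP-D3(BJ)/def2-SVP in the gas phase.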